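The first thought comes from the drawing alone: `C=[CH:2][N:3](N)[NH:8]/[N:6]=[CH:1]\O>>C=[CH:2][C@@H:1](O)/[N:6]=[NH+:8]\[N-:3]N`. The forecaster thought of a vinyl group moving over from N3 to C1. In the reactant, N3 carries C2, an amino nitrogen and N8. N8 carries one hydrogen and is joined to N6, and N6 is double-bonded to C1, which holds a hydroxy group. In the product, N3-C2 breaks and C1-C2 forms, C1-N6 drops to a single bond, and N8-N6 rises to a double bond. The drawn product has a formal positive charge on N8 and a formal negative charge on N3, while the reactant has no formal charges.

The forecaster concluded that a product with separated charges would lie above the neutral reactant, with nothing around it to ease those charges. It expected a late transition state that would look like the product, with N3-C2 already substantially broken and C1-C2 substantially formed. The two partial bonds should have close lengths. The forecaster argued that the breaking bond should come out slightly shorter than the forming one, because a carbon-nitrogen bond should run shorter than a carbon-carbon bond at the same degree of bonding. It reasoned that a ring of five atoms would be a harder path than a ring of six. The forecaster judged that this and the charge separation would set the barrier.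

In the calculation, the path runs in one stage, and the saddle point carries a single imaginary frequency of 621i cm-1. The reacting atoms C1, C2, N3, N8 and N6 form a ring of five atoms at the transition state. Take the bond that breaks: the path opens with N3-C2 at 1.39 Å at the reactant end of the path, and the saddle point has N3-C2 at 1.96 Å at the transition state. The forecast of 2.00 Å for N3-C2 came out 0.04 Å too long, which counts as a hit. On the side of the new bond, the path closes with C1-C2 at 1.52 Å at the product end of the path, and the saddle point has C1-C2 at 1.92 Å at the transition state. The forecast of 2.10 Å for C1-C2 came out 0.18 Å too long. The motion at the saddle point divides up as well: of the stretching of the two forming and breaking bonds in the imaginary mode, C1-C2 makes up 59%.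

For the bonding itself, charges are IAO charges and bond orders are Wiberg bond orders in the IAO basis. The optimised structure has a C1-C2 bond order of 0.54 at the transition state and an N3-C2 bond order of 0.49. Around the rest of the ring stand an N3-N8 bond order of 1.19, an N8-N6 bond order of 1.12 and a C1-N6 bond order of 1.38. Charges on the two carbons of the new bond come next. The migrating carbon has -0.04 e on C2 at the reactant end of the path and -0.17 e on C2 at the transition state. Its partner has 0.14 e on C1 at the reactant end of the path and 0.20 e on C1 at the transition state. Measured against the two ends of the path, C1-C2 stands at 54% of its change in bond order, and N3-C2 stands at 57% of its change in bond order. The two forming and breaking bonds have made 56% of their change in bond order on average, and the structure has a synchronicity of 0.97 at the transition state. The blind forecast that the transition state would be late does not hold: this is a central transition state.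

That leaves the cost of the step. Unless something else is named, an energy here is an electronic energy at B3LYP-D3(BJ)/def2-SVP in the gas phase, and a barrier is counted from the minimum at the reactant end of the path. Between the two ends of the path lies a 14.8 kcal/mol reaction energy in electronic energy between the minima at the two ends of the path at B3LYP-D3(BJ)/def2-SVP in the gas phase. The first figure for the climb is a barrier in electronic energy above the minimum at the reactant end of the path at M06-2X/def2-TZVP//B3LYP-D3(BJ)/def2-SVP in the gas phase that comes to 81.1 kcal/mol. The second is a barrier in electronic energy above the minimum at the reactant end of the path at ωB97M-V/def2-TZVP//B3LYP-D3(BJ)/def2-SVP in the gas phase that comes to 80.2 kcal/mol. The third is a barrier in electronic energy above the minimum at the reactant end of the path at B3LYP-D3(BJ)/def2-SVP in the gas phase that comes to 75.4 kcal/mol. The blind forecast of 32.0 kcal/mol for the barrier in electronic energy above the minimum at the reactant end of the path at B3LYP-D3(BJ)/def2-SVP in the gas phase came out 43.4 kcal/mol too low.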